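`C[Si](C)(C)[C@H:8]([CH2:7][CH:3]=[CH2:4])[C:1](Cl)=[CH2:6]`

You asked: how does this silyl and chloro diene rearrange, how high is the climb, and where do the bonds stand at the top?

Start with what is drawn. C8 carries a trimethylsilyl group, one hydrogen, and two carbon arms. One arm begins at C7, a methylene joined to C3, and C3 is doubly bonded to the methylene end C4. The other arm is C1, which bears a chlorine and is doubly bonded to the methylene end C6.

The reaction as drawn is `C[Si](C)(C)[C@H:8]([CH2:7][CH:3]=[CH2:4])[C:1](Cl)=[CH2:6]>>C[Si](C)(C)/[CH:8]=[C:1](/Cl)[CH2:6][CH2:4][CH:3]=[CH2:7]`.

As drawn, from left to right, this step is a Cope rearrangement.

Reading the two sides against each other, C4-C6 forms and C7-C8 breaks. C3-C7 rises to a double bond, and so does C8-C1. C4-C3 drops to a single bond, and so does C1-C6. The transition state in question has its six reacting atoms in a ring, in the boat form.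

What would one predict from the structures alone? The forecaster reasoned that the two bond changes would be coupled through the cyclic array of six atoms. A path of that kind should pass a single saddle and run in one stage. The forecaster expected the boat shape to cost energy through eclipsing along the forming and breaking bonds. The forecaster thought that the silyl group on C8 and the chlorine on C1 would lower the barrier. The forecaster judged that the transition state would be central. The forecaster argued that the silyl group would weaken C7-C8, so C7-C8 should change before C4-C6.

Now let us walk along the path. Unless the sentence names something else, read every energy as electronic energy at B3LYP-D3(BJ)/def2-SVP in the gas phase and every barrier as measured from the minimum at the reactant end of the path. The bond orders are of Wiberg's kind, in the IAO basis.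

Where does the transition state lie? The transition state comes at 51% of the stretch of the path in which the bonds change.

The two bonds to watch at that point are C4-C6 and C7-C8. At 51% of the stretch of the path in which the bonds change, the electronic energy at B3LYP-D3(BJ)/def2-SVP in the gas phase is 35.5 kcal/mol above the minimum at the reactant end of the path, with C4-C6 at 2.19 Å (bond order 0.41), C7-C8 at 2.19 Å (0.42).

How high is that saddle? The calculation also gives a barrier that comes to 41.7 kcal/mol above the minimum at the reactant end of the path, in electronic energy at ωB97M-V/def2-TZVP//B3LYP-D3(BJ)/def2-SVP in the gas phase. The level of the path itself has a barrier that comes to 35.5 kcal/mol above the minimum at the reactant end of the path, in electronic energy at B3LYP-D3(BJ)/def2-SVP in the gas phase. The blind forecast of 34.0 kcal/mol for the barrier in electronic energy above the minimum at the reactant end of the path at B3LYP-D3(BJ)/def2-SVP in the gas phase proved 1.5 kcal/mol too low, which counts as a hit.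

As for the position of the saddle, the blind forecast that the transition state would be central holds: judged by how far the bond changes have come at the transition state, 50% on average (under 40% early, over 60% late), the transition state is central; the per cent of the stretch says where it lies on the way, which is another measure.

The blind forecast that the path would run in one stage holds: the path runs in one stage.

Do C7-C8 and C4-C6 change together or one after the other? C7-C8 has made half of its change by 46% of the stretch of the path in which the bonds change. C4-C6 has made half of its change by 56% of that stretch. The blind forecast that C7-C8 would change before C4-C6 along the path has the numbers leaning in its favour: they put C7-C8 ahead, though not by enough on every measure for a firm call.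

Then look again at C4-C6 and C7-C8. At 99% of the stretch of the path in which the bonds change, the electronic energy at B3LYP-D3(BJ)/def2-SVP in the gas phase is 14.7 kcal/mol above the minimum at the reactant end of the path, with C4-C6 at 1.63 Å (bond order 0.92), C7-C8 at 2.66 Å (0.04).

The point at 99% of that stretch is not the path's end: its energy stands 15.8 kcal/mol above the minimum at the product end of the path. The full path has a reaction energy of -1.1 kcal/mol between the minima at the two ends of the path, in electronic energy at B3LYP-D3(BJ)/def2-SVP in the gas phase.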